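The ring in which the bonds change has six atoms, and the reaction as drawn contains all of them: `Cl[C:1]1=[CH:3]C[CH:9]=[CH:6]1.Clc1ccccc1[CH:2]=[O:4]>>Clc1ccccc1[C@H:2]1[C@H:3]2C[C@H:9]([CH:6]=[C:1]2Cl)[O:4]1`.

C3, C1, C6 and C9 belong to the five-membered ring of `Cl[C:1]1=[CH:3]C[CH:9]=[CH:6]1`, and C2 and O4 are the carbonyl carbon and oxygen of `[O:4]=[CH:2]c1ccccc1Cl`. C3-C2 forms and C9-O4 forms. C2-O4 drops to a single bond, C3-C1 drops to a single bond, C6-C9 drops to a single bond, and C1-C6 rises to a double bond. A methylene carbon links C3 and C9 on both sides of the arrow, so the product is bicyclic. The chlorine stays on C1, and the chlorinated aryl ring stays on C2.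

The step drawn here, read from left to right, is a hetero-Diels-Alder reaction of a diene with a heterodienophile.

The transition state of this path is the exo one. How high is its barrier? And how does that figure move from one kind of energy to the next?

A barrier needs a convention, and the one used here is this: unless something else is named, an energy here is an electronic energy at ωB97M-V/def2-TZVP on geometries from B3LYP-D3(BJ)/def2-SVP in the gas phase and a barrier is counted from the separated molecules. The saddle point of the calculation stands at a 17.3 kcal/mol barrier above the separated molecules, in electronic energy at ωB97M-V/def2-TZVP//B3LYP-D3(BJ)/def2-SVP in the gas phase. Every other figure for this step starts from that bare one.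

What happens once the vibrational zero point enters? The step then has a 19.4 kcal/mol barrier above the separated molecules, in electronic energy with zero-point energy at ωB97M-V/def2-TZVP//B3LYP-D3(BJ)/def2-SVP in the gas phase.

Enthalpy is the next kind to ask about. Here the computed value is an 18.6 kcal/mol barrier above the separated molecules, in enthalpy at ωB97M-V/def2-TZVP//B3LYP-D3(BJ)/def2-SVP in the gas phase.

What remains is the free energy. Taken for activation, this quantity is the difference between the saddle point and the starting molecules at a chosen temperature and standard state, and it is what enters a rate. With harmonic modes, the step comes to a 33.0 kcal/mol barrier above the separated molecules, in free energy (harmonic, 1 atm) at ωB97M-V/def2-TZVP//B3LYP-D3(BJ)/def2-SVP in the gas phase. Giving the low modes their own treatment leads to a 33.8 kcal/mol barrier above the separated molecules, in free energy (low modes after Grimme, 1 atm) at ωB97M-V/def2-TZVP//B3LYP-D3(BJ)/def2-SVP in the gas phase.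

What does the standard state do? For harmonic modes, the answer is a 31.1 kcal/mol barrier above the separated molecules, in free energy (harmonic, 1 M) at ωB97M-V/def2-TZVP//B3LYP-D3(BJ)/def2-SVP in the gas phase. For the low modes treated apart, the answer is a 31.9 kcal/mol barrier above the separated molecules, in free energy (low modes after Grimme, 1 M) at ωB97M-V/def2-TZVP//B3LYP-D3(BJ)/def2-SVP in the gas phase. Seen as a single shift, going from electronic energy to free energy (low modes after Grimme, 1 M) at B3LYP-D3(BJ)/def2-SVP in the gas phase raises the barrier, counted from the separated molecules, by 14.6 kcal/mol.

Where does the step lead?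

The step ends with a reaction energy that comes to -7.1 kcal/mol between the minima at the two ends of the path, in electronic energy at ωB97M-V/def2-TZVP//B3LYP-D3(BJ)/def2-SVP in the gas phase.

It also shows a reaction energy that comes to -1.5 kcal/mol between the minima at the two ends of the path, in electronic energy at B3LYP-D3(BJ)/def2-SVP in the gas phase.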